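The reactant `C=[CH:9]C[C:7](N)=[C:2](N)[NH2:8]` carries three amino groups on one carbon-carbon double bond. C7 bears one of them, and C2 bears two, among them N8 with the hydrogen H8. On its other side C7 is linked through a methylene group to C9, the inner carbon of a terminal vinyl group, and C9 holds the hydrogen H9. With labels the step reads `C=[CH:9]C[C:7](N)=[C:2](N)[NH2:8]>>[H]/[N:8]=[C:2](\N)[C:7]1(N)C[C:9]1=C.[H][H]`. As drawn, C7-C9 forms and closes a three-membered ring that keeps the methylene end of the old vinyl group outside the ring. C9-H9 breaks and N8-H8 breaks, and the new bond H8-H9 forms and gives `[H][H]`. C2-C7 drops to a single bond, and C2-N8 rises to a double bond. The reacting atoms form a ring of six atoms at the transition state.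

What would one expect from these structures alone? The forecaster reasoned that a bond from a vinyl carbon to hydrogen should be costly to cleave. It reasoned that two hydrogens meeting with no metal and no polar partner would demand a distorted arrangement. The small ring of the product should, in the forecaster's view, make the step run against the energy, and the barrier was expected to be very large. The forecaster thought the bond from nitrogen to hydrogen weaker and polarised, so H8 should start to leave N8 before H9 leaves C9. The transition state was expected to be late, with the hydrogen molecule close to complete. The path should, the forecaster argued, run in two stages through its one transition state: ring closure with a loosening at nitrogen would come at the start, and the cleavage at carbon with the joining of the two hydrogens would come abruptly afterwards.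

Two conventions are needed for the computed path: energies are given in electronic energy at B3LYP-D3(BJ)/def2-SVP in the gas phase, unless something else is named, and a barrier is counted from the minimum at the reactant end of the path, and bond orders are Wiberg bond orders in the IAO basis. The place to look on the way up is the gap between the two carbons that close the ring, set beside the two bonds to hydrogen: 24% into the stretch of the path in which the bonds change, the electronic energy at B3LYP-D3(BJ)/def2-SVP in the gas phase stands at 37.9 kcal/mol above the minimum at the reactant end of the path; H8-H9 is 1.73 Å long (bond order 0.01), C7-C9 is 1.80 Å long (0.39), C9-H9 is 1.10 Å long (0.92), N8-H8 is 1.00 Å long (0.89). As to the sequence, along the path C9-H9 lags behind C7-C9. For the two bonds to hydrogen themselves, the blind forecast that N8-H8 would change before C9-H9 along the path does not hold: along the path C9-H9 and N8-H8 change together. The forecast that the path would run in two stages does not hold: along the path the bonds change in one stage.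

Where on this stretch does the summit stand? In the calculation the transition state lies at 69% of the stretch of the path in which the bonds change. Regarding its character, the blind forecast that the transition state would be late holds: judged by how far the bond changes have come, the transition state is late.

The height of the summit is the next question. The path's own level yields a 74.5 kcal/mol barrier in electronic energy above the minimum at the reactant end of the path at B3LYP-D3(BJ)/def2-SVP in the gas phase. A single-point energy on the same geometries gives an 83.7 kcal/mol barrier in electronic energy above the minimum at the reactant end of the path at ωB97M-V/def2-TZVP//B3LYP-D3(BJ)/def2-SVP in the gas phase. Against the former value, the blind forecast of 78.0 kcal/mol for the barrier in electronic energy above the minimum at the reactant end of the path at B3LYP-D3(BJ)/def2-SVP in the gas phase came out 3.5 kcal/mol too high.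

What remains is the far side of the summit, where the departing hydrogen pair and the closed ring are the things to inspect: 96% into the stretch of the path in which the bonds change, the electronic energy at B3LYP-D3(BJ)/def2-SVP in the gas phase stands at 57.2 kcal/mol above the minimum at the reactant end of the path; H8-H9 is 0.77 Å long (bond order 0.87), C7-C9 is 1.50 Å long (0.95), C9-H9 is 2.03 Å long (0.05), N8-H8 is 1.81 Å long (0.09).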